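I read the ethyl member off its drawing: `CC/[CH:3]=[N+:6](/C)[CH2-:8].Br[C:4]#[CH:9]>>CC[C@@H:3]1[N:6](C)[CH2:8][CH:9]=[C:4]1Br`. C3 carries an ethyl group and one hydrogen. C8 is a bare methylene end. N6 sits between them and bears a methyl group. N6 has the formal plus charge and C8 the formal minus. In the alkyne, C4 carries the bromine and C9 a hydrogen. Two bonds form: C3-C4 and C8-C9. I check the product, `CC[C@H:3]1[C:4](Br)=[CH:9][CH2:8][N:6]1C`. It is a ring of five atoms, and C4-C9 is a double bond there, where the alkyne drew a triple bond; C3-N6 is a single bond, where the dipole drew a double bond.

Now the other partner: `[CH2-:8]/[N+:6](C)=[CH:3]\[C:2](C)=[O:5]`. The acetyl group stands where the ethyl group stood. C2 is its carbonyl carbon and O5 its oxygen. The one change therefore sits directly on C3, an atom that gains a bond.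

The forecaster reasoned that the acetyl group would conjugate with the dipole through C3. It reasoned that this stabilized dipole would have a lowered filled orbital and a weaker interaction with the alkyne. It thought that bending toward the transition state would cost part of that conjugation. The forecaster expected the ethyl dipole to have a high filled orbital and no conjugation to break. The forecaster expected the ethyl member to have the lower barrier, and it guessed a definite size for the gap.

The level is ωB97M-V/def2-TZVP//B3LYP-D3(BJ)/def2-SVP in the gas phase and the energies are given in electronic energy, unless something else is named; a barrier is counted from the separated molecules. The blind forecast that the ethyl member would have the lower barrier holds: the barrier in electronic energy above the separated molecules at ωB97M-V/def2-TZVP//B3LYP-D3(BJ)/def2-SVP in the gas phase for the acetyl member, 5.2 kcal/mol, is higher than that for the ethyl member, -0.1 kcal/mol. On the size of the gap, the blind forecast of 5.0 kcal/mol for the gap by which the ethyl member would lie below the other, both barriers taken in electronic energy above the separated molecules at ωB97M-V/def2-TZVP//B3LYP-D3(BJ)/def2-SVP in the gas phase, came out 0.3 kcal/mol too small, which counts as a hit.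

I fix the effect of the change in one line. In the calculation, the barrier in electronic energy above the separated molecules at ωB97M-V/def2-TZVP//B3LYP-D3(BJ)/def2-SVP in the gas phase of the ethyl member lies 5.3 kcal/mol below that of the acetyl member. A second pair of barriers belongs here: the barrier in electronic energy above the separated molecules at B3LYP-D3(BJ)/def2-SVP in the gas phase for the ethyl member, -3.0 kcal/mol, is lower than that for the acetyl member, 1.5 kcal/mol.

Now I look at each transition state. Charges are IAO charges and bond orders are Wiberg bond orders in the IAO basis, at B3LYP-D3(BJ)/def2-SVP. The transition state is early in both members.

The changed group sits on C3. The bond to ask about next is C3-C4. The two members are about the same in the share of its change in bond order that C3-C4 has made, the charge on C4 and the charge on C9, all at the transition state.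

I move to the other end of the dipole, to C8-C9. The share of its change in bond order that C8-C9 has made at the transition state of the acetyl member, 22%, is larger than that at the transition state of the ethyl member, 12%. Within each member, at the transition state of the acetyl member, C8-C9 and C3-C4 are about equally far along, and C3-C4 and C8-C9 are about equally far along at the transition state of the ethyl member.

I stay with the reacting atoms and take the carbon that holds the changed group. The charge on C3 at the transition state of the acetyl member, -0.20 e, is more negative than that at the transition state of the ethyl member, -0.14 e.

Where does each step end? The reaction energy in electronic energy between the separate, relaxed molecules of the two sides at ωB97M-V/def2-TZVP//B3LYP-D3(BJ)/def2-SVP in the gas phase for the acetyl member, -77.7 kcal/mol, is higher than that for the ethyl member, -94.3 kcal/mol.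

One atom remains, C8. The charge on C8 at the transition state of the acetyl member, -0.21 e, is more positive than that at the transition state of the ethyl member, -0.35 e.

Does the charge on C8 at the transition state go along with the barrier in this pair?

In this pair the lower barrier in electronic energy above the separated molecules at ωB97M-V/def2-TZVP//B3LYP-D3(BJ)/def2-SVP in the gas phase goes with the more negative charge on C8 at the transition state.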